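`FC(F)(F)[C:5]#[N+:3][O-:9].O=C1CCC[CH:4]=[C:6]1F>>O=C1CCC[C@H:4]2[O:9][N:3]=[C:5](C(F)(F)F)[C@@:6]12F`

`FC(F)(F)[C:5]#[N+:3][O-:9].C[C:6]1=[CH:4]CCCC1=O>>C[C@:6]12C(=O)CCC[C@H:4]1[O:9][N:3]=[C:5]2C(F)(F)F`

One class holds both reactions shown: taken from left to right as drawn, either one is a 1,3-dipolar cycloaddition of a nitrile oxide to an alkene.

Both the fluoro member and the methyl member start from the same nitrile oxide: a trifluoromethyl group on C5, then the chain C5, N3, O9, with a plus charge drawn on N3 and a minus charge on O9. The second molecule on the left-hand side is, in both, a six-membered ring ketone with a double bond between C4 and C6. C6 is the ring carbon right beside the carbonyl carbon, and C4 carries a hydrogen.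

The right-hand side of each reaction holds one molecule with two rings that share the C4-C6 edge: the six-membered ring of the ketone and a new five-membered ring made of C4, O9, N3, C5 and C6. Two bonds are new, C5-C6 and O9-C4. The C4-C6 double bond drops to a single bond, and C5-N3, drawn triple on the left, is drawn double on the right. The charges on N3 and O9 are gone.

One group is changed: C6 carries a fluorine atom in the fluoro member and a methyl group in the methyl member. That group sits directly on an atom whose bonds change. On the left, C6 is an alkene carbon. On the right, it has four single bonds: to the group, the carbonyl carbon, C4 and C5.

A reaction energy is, for both members, the difference between the separate, relaxed molecules of the two sides, left-hand side subtracted from right-hand side; two reaction energies within 1.0 kcal/mol of each other are too close to call; otherwise the more negative one is named as the lower; structures are not part of the comparison: reactants and products are those optimised at B3LYP-D3(BJ)/def2-SVP for both levels; gas phase and electronic energy are common to the four reaction energies.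

For the reaction energy at B3LYP-D3(BJ)/def2-SVP the calculation returns -42.9 kcal/mol for the fluoro member and -44.3 kcal/mol for the methyl member; the difference comes to 1.4 kcal/mol, and the lower value belongs to the methyl member.

At B3LYP-D3(BJ)/def2-TZVP, -37.1 kcal/mol is computed as the reaction energy of the fluoro member, -37.9 kcal/mol as that of the methyl member; neither is named as the lower, since 0.8 kcal/mol is too close to call.

Run the methyl member's reaction forwards and the fluoro member's backwards, on paper: the energy of that exchange is the methyl member's reaction energy less the fluoro member's.

As the level changes, the fluoro member's reaction energy shifts by +5.8 kcal/mol, the methyl member's by +6.4 kcal/mol; the difference reads -1.4 kcal/mol at B3LYP-D3(BJ)/def2-SVP and -0.8 kcal/mol at B3LYP-D3(BJ)/def2-TZVP and so changes by 0.6 kcal/mol.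

For 865 pairs from 961 reactions of the class, this change of level shifts a reaction energy by 4.4 kcal/mol and the difference within a pair by 0.5 kcal/mol, median sizes; in eight pairs out of ten the difference changes by at most 0.9 kcal/mol; a lower member can be named at B3LYP-D3(BJ)/def2-SVP in 624 pairs: at B3LYP-D3(BJ)/def2-TZVP the same member is lower in 541, the other in none, and the call is too close in 83; this pair is part of that count.

If the pair is a new one of this class, take the difference as it stands at B3LYP-D3(BJ)/def2-SVP and use that value at B3LYP-D3(BJ)/def2-TZVP: eight pairs out of ten stay within 0.9 kcal/mol; in 541 of the 624 ranked pairs the lower member stays the same; single reaction energies are shifted at least twice as much, 4.4 kcal/mol against 0.5 kcal/mol in the median; the accuracy of either level is not what these counts test.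

Held against that rule, this pair's difference changes by 0.6 kcal/mol, within the rule's 0.9 kcal/mol; the methyl member lies lower at B3LYP-D3(BJ)/def2-SVP, while at B3LYP-D3(BJ)/def2-TZVP no lower member can be named.

How often such an estimate holds was counted on some computed cases of the class; for further cases it may hold less often.

With the geometries unchanged, a better level, ωB97M-V/def2-TZVP, gives reaction energies of -50.3 kcal/mol for the fluoro member and -51.2 kcal/mol for the methyl member.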